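How close can someone come to the barrier and the bond lengths of this step with nothing but the drawn structures?

Let us begin with what the forecaster could see. It had the structures, it was told which bonds change, and it saw no number of the calculation. You can look at the same drawing here: `O(C)c1ccc2nc(sc2c1)C1=N[C@@H](C(S1)(C)C)[C:9]([O-:4])=O.[Br:7][CH2:3]C=C>>O(c1ccc2nc(C3=N[C@H]([C:9](=O)[O:4][CH2:3]C=C)C(C)(C)S3)sc2c1)C.[Br-:7]`.

What happens here is a displacement of halide from an alkyl halide by a carboxylate.

Read the labels with me. O4 is one of the two oxygens on C9 of the substrate, and it bears the negative charge as drawn. C3 is the methylene carbon of the allyl bromide, and it carries Br7. Between reactants and products O4-C3 forms and C3-Br7 breaks, which gives the ester and bromide.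

What did the forecaster make of this? The forecaster judged the carboxylate to be a delocalized and fairly weak nucleophile. It thought the large heteroaromatic framework would stabilize that charge further. It reasoned that moving the charge from two shared oxygens onto a departing bromide would give a real barrier. Bromide should be a good leaving group, which would lower that barrier. The vinyl group should overlap with the orbital developing at the attacked carbon and stabilize the transition state. The forecaster expected the ring with its two methyl groups to interfere very little.

For the distances, it reasoned that the step should release energy because bromide would hold negative charge better than a carboxylate. It concluded that the transition state should be early to central. The forecaster expected the carbon-bromine bond to be stretched and the forming carbon-oxygen bond to be long. It thought the allylic stabilization would make both distances slightly generous.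

Now the calculation.

Behind the structures and energies stands the neural network potential OrbMol v2.

Energies are gas-phase electronic energy, measured from the two partners' complex, save where noted.

The step has a barrier that comes to 12.9 kcal/mol. The blind forecast of 15.0 kcal/mol for the barrier proved 2.1 kcal/mol too high. The barrier is that of a single starting conformer.

Next come the bonds themselves. The charges and the Wiberg bond orders were computed with GFN2-xTB. The saddle point carries O4-C3 with a bond order of 0.26 at the transition state, C3-Br7 with a bond order of 0.50 and C9-O4 with a bond order of 1.44.

Take the new bond now. The ester shows O4-C3 at 1.45 Å at the product end of the path. Against that stands an O4-C3 distance of 2.08 Å at the saddle point. The forecast of 2.05 Å for O4-C3 came out 0.03 Å too short.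

Then the bond to bromine. The allyl bromide shows a C3-Br7 length of 1.99 Å at the reactant end. Against that stands a C3-Br7 distance of 2.47 Å at the saddle. The forecast of 2.38 Å for C3-Br7 came out 0.09 Å too short. The potential approximates ωB97M-V/def2-TZVPD.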